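The bonds that have to be broken in `C/C(Br)=[C:4]1\[CH2:7][C:6](=O)[O:3]1>>CC(Br)=[C:4]=[O:3].O=[C:6]=[CH2:7]` are C7-C4 and C6-O3. As drawn, from left to right, this step is a [2+2] cycloreversion of a 4-alkylidene beta-lactone to two ketenes. The reactant `C/C(Br)=[C:4]1\[CH2:7][C:6](=O)[O:3]1` is built on a four-membered ring. Its members, in order, are O3, C4, C7 and C6. C4 carries an exocyclic double bond to a carbon bearing a methyl group and a bromine atom. C7 is a methylene carbon with two hydrogens. C6 is the carbonyl carbon of the lactone, with its own exocyclic oxygen. On the product side, O3-C4 rises to a double bond in `CC(Br)=[C:4]=[O:3]`, where C4 is doubly bonded to both O3 and the carbon bearing the methyl group and the bromine atom. O3 becomes the terminal oxygen of this ketene. C7-C6 rises to a double bond in `C=C=O`, the parent ketene. All barriers rest on electronic energies from B3LYP-D3(BJ)/def2-SVP; barriers are heights above the reactant at its lowest located minimum; the structures are the gas-phase ones throughout, and a solvent model is laid on them in single-point calculations. This step's barrier stands at 49.2 kcal/mol in the gas phase and at 45.4 kcal/mol in a conductor-like polarizable continuum model of toluene, and the shift is -3.8 kcal/mol. Looking at all 55 counted steps of this class, a median shift of -2.5 kcal/mol is found, and a span of -3.6 kcal/mol to -1.5 kcal/mol for eight of ten; this step belongs to those counted and lies below that span. Should a further step of the class come up, the barrier in the gas phase less 2.5 kcal/mol serves as the estimate of the one in the conductor-like model of toluene; the margin that goes with the estimate is 1.1 kcal/mol, the span's greatest distance from the median; the margin is on the shift alone, not on how true the continuum model is. This step's barrier by the rule is 49.2 kcal/mol less 2.5 kcal/mol, which is 46.7 kcal/mol, while the conductor-like model of toluene gives 45.4 kcal/mol; the gap, 1.3 kcal/mol, lies outside the margin; with nothing taken off the gap would be 3.8 kcal/mol.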